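`C/[N:5]=[CH:1]/[O:8][C:7](=O)c1ccoc1>>C[N:5]([CH:1]=[O:8])[C:7](=O)c1ccoc1`

`C/[N:5]=[CH:1]/[O:8][CH:7]=O>>C[N:5]([CH:1]=[O:8])[CH:7]=O`

As drawn, from left to right, either reaction is a Mumm rearrangement.

Same in both reactions: the chain of reacting atoms, N5, C1, O8 and C7. In each reactant, N5 carries a methyl group and is double-bonded to C1. C1 carries one hydrogen and a single bond to O8, and O8 is bonded to the carbonyl carbon C7. As drawn, both reactions take the acyl group off O8 and put it on N5: N5-C7 forms and O8-C7 breaks. C1-O8 rises to a double bond, and C1-N5 drops to a single bond.

The one group that changes is the one on C7. In the 3-furyl member it is a 3-furyl group. Its furan ring has five atoms, one of them oxygen. In the hydrogen member it is a single hydrogen, which makes C7 a formyl carbon. Either way, the group sits directly on C7, the atom that gains one bond and loses another.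

Each product is an imide, with N5 bearing its methyl group, a formyl group made of C1 and O8, and the acyl group through C7. In the hydrogen member's product, that acyl group is a second formyl group; in the 3-furyl member's product, it is a carbonyl bearing the 3-furyl group.

Two barriers that lie 1.0 kcal/mol or less apart count as too close to call; for either member a barrier is the height above the reactant at its lowest located minimum; no structure is optimised anew in the solvent model: the geometries are the gas-phase ones; the kind of energy and the level stay the same throughout: electronic energy, at B3LYP-D3(BJ)/def2-SVP.

For the 3-furyl member the barrier in the gas phase is 23.2 kcal/mol, for the hydrogen member it is 22.8 kcal/mol: 0.4 kcal/mol apart, and so too close to call.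

In a conductor-like polarizable continuum model of acetonitrile the calculation gives 22.9 kcal/mol for the 3-furyl member and 21.0 kcal/mol for the hydrogen member: the hydrogen member has the lower one, by 1.9 kcal/mol.

The 3-furyl member's barrier moves by -0.3 kcal/mol from the gas phase to the conductor-like model of acetonitrile, the hydrogen member's by -1.8 kcal/mol: the gap (the hydrogen member's barrier less the 3-furyl member's) goes from -0.4 kcal/mol to -1.9 kcal/mol and so moves by 1.5 kcal/mol.

Taking the counted pairs of the class together, 136 pairs of 109 reactions, the median size of a barrier's move is 0.7 kcal/mol, that of a gap's move 0.5 kcal/mol; 1.0 kcal/mol or less holds for eight of ten gaps; among the 70 pairs with a called gap in the gas phase the order is the same in the conductor-like model of acetonitrile for 51, the other way round for none and too close to call for 19; the count holds this pair too.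

If a further pair of this class is in question, carry the gap over from the gas phase to the conductor-like model of acetonitrile unchanged and allow 1.0 kcal/mol, which covers eight cases of ten; against a gap's 0.5 kcal/mol, a barrier's own median move is 0.7 kcal/mol: more, but not twice as much; these numbers are on the change of medium alone, not on how true the continuum model is.

For this pair the gap's move is 1.5 kcal/mol: beyond the 1.0 kcal/mol of eight in ten; too close to call in the gas phase, the pair's order is called in the conductor-like model of acetonitrile: the hydrogen member has the lower barrier.

How often such an estimate holds was counted on some computed cases of the class; for further cases it may hold less often.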